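`CC(C)/[CH:6]=[S+:2]/[O-:3].NC(=O)[CH:7]=[CH2:9]`

Let us start with what the board shows. C6 carries an isopropyl group and one hydrogen and is double-bonded to S2, and S2 carries O3, with the formal charges on S2 and O3. In the other partner, C7 carries the amide group and C9 is a methylene end. We have `CC(C)/[CH:6]=[S+:2]/[O-:3].NC(=O)[CH:7]=[CH2:9]>>CC(C)[C@H:6]1[S:2][O:3][C@@H:7](C(N)=O)[CH2:9]1` in front of us.

The step drawn here, read from left to right, is a 1,3-dipolar cycloaddition of a sulfine (a thiocarbonyl oxide) to an alkene.

C6-C9 forms and O3-C7 forms. The drawn product is a ring of five atoms, with S2 bonded to O3. The transition state we want is the endo one, with the amide carbonyl group s-cis to the C7-C9 double bond.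

What should the climb look like from the structures alone? The forecaster reasoned that C6 is the nucleophilic end of the dipole and that the amide leaves C9 as the electron-poor end. It expected C6 to attack C9 and O3 to close onto C7 later, with the energy set mainly by the carbon-carbon contact. The forecaster reasoned that the isopropyl group should raise the barrier slightly and that the amide should help the approach. For the overall energy, the forecaster argued that losing the charge separation and gaining a strong carbon-carbon bond should make the step release energy. It reasoned that the weak sulfur-oxygen single bond and the ring should limit that release.

Now we need energies. What follows is electronic energy at ωB97M-V/def2-TZVP on geometries from B3LYP-D3(BJ)/def2-SVP in the gas phase wherever nothing else is named, with each barrier counted from the separated molecules.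

For the bare climb, the calculation gives a 14.2 kcal/mol barrier in electronic energy above the separated molecules at ωB97M-V/def2-TZVP//B3LYP-D3(BJ)/def2-SVP in the gas phase. The blind forecast of 13.0 kcal/mol for the barrier in electronic energy above the separated molecules at ωB97M-V/def2-TZVP//B3LYP-D3(BJ)/def2-SVP in the gas phase came out 1.2 kcal/mol too low, which counts as a hit.

Let us walk through the other kinds of energy. Zero-point energy brings us to a 16.1 kcal/mol barrier in electronic energy with zero-point energy above the separated molecules at ωB97M-V/def2-TZVP//B3LYP-D3(BJ)/def2-SVP in the gas phase. Next on the board comes a 15.2 kcal/mol barrier in enthalpy above the separated molecules at ωB97M-V/def2-TZVP//B3LYP-D3(BJ)/def2-SVP in the gas phase. The free energy appears as a 29.7 kcal/mol barrier in free energy (harmonic, 1 atm) above the separated molecules at ωB97M-V/def2-TZVP//B3LYP-D3(BJ)/def2-SVP in the gas phase. Our treatment of the low modes then gives a 30.2 kcal/mol barrier in free energy (low modes after Grimme, 1 atm) above the separated molecules at ωB97M-V/def2-TZVP//B3LYP-D3(BJ)/def2-SVP in the gas phase.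

The standard state of a free energy for dissolved species is a reference concentration of unit molarity for every species, in place of a reference pressure. Changing that reference, we write a 27.8 kcal/mol barrier in free energy (harmonic, 1 M) above the separated molecules at ωB97M-V/def2-TZVP//B3LYP-D3(BJ)/def2-SVP in the gas phase. With both choices made, we arrive at a 28.3 kcal/mol barrier in free energy (low modes after Grimme, 1 M) above the separated molecules at ωB97M-V/def2-TZVP//B3LYP-D3(BJ)/def2-SVP in the gas phase.

Now the zero of the count. Moving it, the calculation has a 21.0 kcal/mol barrier in electronic energy above the complex of the two partners at ωB97M-V/def2-TZVP//B3LYP-D3(BJ)/def2-SVP in the gas phase. On the free-energy side, we find a 23.5 kcal/mol barrier in free energy (low modes after Grimme, 1 M) above the complex of the two partners at ωB97M-V/def2-TZVP//B3LYP-D3(BJ)/def2-SVP in the gas phase.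

How far apart do the two zeros lie? Counted from the complex of the two partners the barrier in electronic energy at B3LYP-D3(BJ)/def2-SVP in the gas phase is 11.2 kcal/mol higher than counted from the separated molecules. The depth of the complex is no sharp number here: in a double-zeta basis close partners borrow each other's basis functions, and that lowers both the complex and the transition state by a few kcal/mol against the separated molecules.

Where does the step lead? The path ends with a reaction energy of -31.0 kcal/mol in electronic energy between the minima at the two ends of the path at ωB97M-V/def2-TZVP//B3LYP-D3(BJ)/def2-SVP in the gas phase. We also note a reaction energy of -37.2 kcal/mol in electronic energy between the minima at the two ends of the path at B3LYP-D3(BJ)/def2-SVP in the gas phase. The two sides show a reaction energy of -37.8 kcal/mol in electronic energy between the separate, relaxed molecules of the two sides at ωB97M-V/def2-TZVP//B3LYP-D3(BJ)/def2-SVP in the gas phase. The blind forecast of -22.0 kcal/mol for the reaction energy in electronic energy between the separate, relaxed molecules of the two sides at ωB97M-V/def2-TZVP//B3LYP-D3(BJ)/def2-SVP in the gas phase came out 15.8 kcal/mol too high.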